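The question is what number deserves the name of the barrier for the step `COC(=O)[N:1]=[N+:6]=[N-:7].COC[CH:9]=[CH2:5]>>COC[C@@H:9]1[N:7]=[N:6][N:1](C(=O)OC)[CH2:5]1`. N1 of the azide carries the ester group, and N7 is its free terminal nitrogen, with N6 between them. On the other partner, C9 carries the methoxymethyl group and C5 is a bare methylene end. Two bonds form, N1-C5 and N7-C9, and C5-C9 and N1-N6 each drop to a single bond. The product ring holds N1, N6, N7, C9 and C5, which makes five atoms.

As drawn, from left to right, this step is a 1,3-dipolar cycloaddition of an azide to an alkene.

The forecaster reasoned that the ester group on N1 would pull electron density out of the azide. It reasoned that the azide would then be the electrophilic partner. The methoxymethyl group was expected to be a weak donor through its saturated carbon. One would expect the pairing of N7 with C5 to be the electronically matched one. The forecaster reasoned that joining N7 to C9 and N1 to C5 would be somewhat less favorable. The electron-poor azide was expected to offset part of that mismatch. The forecaster judged the reaction downhill, since two pi bonds would be traded for two sigma bonds and a five-membered ring would close.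

For the energies that follow, barriers are counted from the separated molecules; unless something else is named they are given in electronic energy, in the gas phase, at ωB97M-V/def2-TZVP//B3LYP-D3(BJ)/def2-SVP. The calculation gives a barrier of 20.5 kcal/mol in electronic energy above the separated molecules at ωB97M-V/def2-TZVP//B3LYP-D3(BJ)/def2-SVP in the gas phase. The blind forecast of 23.0 kcal/mol for the barrier in electronic energy above the separated molecules at ωB97M-V/def2-TZVP//B3LYP-D3(BJ)/def2-SVP in the gas phase was 2.5 kcal/mol too high.

The same saddle point can be quoted in other kinds of energy. Zero-point energy comes next, with a barrier of 21.8 kcal/mol in electronic energy with zero-point energy above the separated molecules at ωB97M-V/def2-TZVP//B3LYP-D3(BJ)/def2-SVP in the gas phase. Enthalpy brings a barrier of 21.3 kcal/mol in enthalpy above the separated molecules at ωB97M-V/def2-TZVP//B3LYP-D3(BJ)/def2-SVP in the gas phase. Free energy then appears as a barrier of 33.6 kcal/mol in free energy (harmonic, 1 atm) above the separated molecules at ωB97M-V/def2-TZVP//B3LYP-D3(BJ)/def2-SVP in the gas phase. The treatment of low modes gives a barrier of 34.8 kcal/mol in free energy (low modes after Grimme, 1 atm) above the separated molecules at ωB97M-V/def2-TZVP//B3LYP-D3(BJ)/def2-SVP in the gas phase.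

The standard state of a free energy for dissolved species refers every molecule to a fixed concentration in place of a fixed pressure. On that footing the harmonic treatment yields a barrier of 31.7 kcal/mol in free energy (harmonic, 1 M) above the separated molecules at ωB97M-V/def2-TZVP//B3LYP-D3(BJ)/def2-SVP in the gas phase. The treatment of low modes yields a barrier of 32.9 kcal/mol in free energy (low modes after Grimme, 1 M) above the separated molecules at ωB97M-V/def2-TZVP//B3LYP-D3(BJ)/def2-SVP in the gas phase.

The count can also start elsewhere. From this zero the calculation places a barrier of 24.2 kcal/mol in electronic energy above the complex of the two partners at ωB97M-V/def2-TZVP//B3LYP-D3(BJ)/def2-SVP in the gas phase. The free-energy count from it comes to a barrier of 26.4 kcal/mol in free energy (low modes after Grimme, 1 M) above the complex of the two partners at ωB97M-V/def2-TZVP//B3LYP-D3(BJ)/def2-SVP in the gas phase.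

Last comes where the step leads. The path ends with a -25.7 kcal/mol reaction energy in electronic energy between the minima at the two ends of the path at ωB97M-V/def2-TZVP//B3LYP-D3(BJ)/def2-SVP in the gas phase. The free molecules show a -33.1 kcal/mol reaction energy in electronic energy between the separate, relaxed molecules of the two sides at ωB97M-V/def2-TZVP//B3LYP-D3(BJ)/def2-SVP in the gas phase. On the overall energy of the step, the blind forecast of -33.0 kcal/mol for the reaction energy in electronic energy between the separate, relaxed molecules of the two sides at ωB97M-V/def2-TZVP//B3LYP-D3(BJ)/def2-SVP in the gas phase was 0.1 kcal/mol too high, which counts as a hit.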